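At the reactant end of the path the two partners lie side by side as a complex, with every bond still as drawn. One is `[CH:4]#[N+:6][CH2-:8]`, a chain of three heavy atoms in which the terminal carbon C4 is triply bonded to a positively charged N6, and N6 carries the methylene carbon C8 with its formal negative charge. The other is `C[C:2]#[C:9]C(F)(F)F`, an alkyne whose carbon C2 bears a methyl group and whose carbon C9 bears the trifluoromethyl group. The product `C[C:2]1=[C:9](C(F)(F)F)[CH:4]=[N:6][CH2:8]1` is a ring of five atoms. Reading it against the reactants identifies the changes. C4-C9 forms, joining the terminal carbon of the three-atom chain to the alkyne carbon that holds the trifluoromethyl group. C8-C2 forms, joining the methylene end to the methyl-bearing carbon. C9-C2, a triple bond in the alkyne, drops to a double bond within the ring, as does the C4-N6 triple bond.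

The drawn structures leave several matters open. How many stages does the path have? Where along it does the transition state lie, and how high? How far has each of the two new bonds come at that point? These can be addressed only within the limits of what the calculation resolves, and two conventions are needed beforehand. On the progress of bonds, by bond order is meant the Wiberg bond order in the IAO basis. On the energy scale, energies are given in electronic energy at B3LYP-D3(BJ)/def2-SVP in the gas phase, unless something else is named, and a barrier is counted from the complex of the two partners.

As to the overall form of the path, the path has a single stage. The place to look next is the top of the profile, where the two carbon-carbon contacts between the partners are the quantities of interest: 27% into the stretch of the path in which the bonds change, the electronic energy at B3LYP-D3(BJ)/def2-SVP in the gas phase stands at 9.8 kcal/mol above the complex of the two partners; C4-C9 is 2.39 Å long (bond order 0.20), C8-C2 is 2.59 Å long (0.18). This point is the saddle point itself, for the transition state lies at 27% of the stretch of the path in which the bonds change. Regarding its character, judged by how far the bond changes have come, the transition state is early. On the relative progress of the two contacts, at the transition state, C4-C9 and C8-C2 are about equally far along.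

The height of the climb is then a 9.8 kcal/mol barrier in electronic energy above the complex of the two partners at B3LYP-D3(BJ)/def2-SVP in the gas phase. A single-point evaluation on the same geometries yields a 10.3 kcal/mol barrier in electronic energy above the complex of the two partners at ωB97M-V/def2-TZVP//B3LYP-D3(BJ)/def2-SVP in the gas phase.

Beyond the saddle point, a further marker is available for each new bond taken separately. For the bond at the trifluoromethyl-bearing carbon, C4-C9 reaches half of its change at 53% of the stretch of the path in which the bonds change. For the bond at the methylene end, C8-C2 reaches half of its change at 52% of that stretch.

What remains is the product end, where the question is what lengths and bond orders the two ring-closing bonds have reached and where the energy stands. In the computed path, 99% into the stretch of the path in which the bonds change, the electronic energy at B3LYP-D3(BJ)/def2-SVP in the gas phase stands at 70.6 kcal/mol below the complex of the two partners; C4-C9 is 1.54 Å long (bond order 1.03), C8-C2 is 1.64 Å long (0.96).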